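Groups at the reacting atoms, straight off the drawing `CC1(CC#N)CC[C:6](=[O+:4][O-:5])[CH2:8]C1>>C[C@]1(CC#N)CC[C:6]([O:4][OH:5])=[CH:8]C1`: C6 is a ring carbon double-bonded to O4, O4 carries O5 at the end of the chain, and C8 is the ring methylene next to C6, holding H8 and one further hydrogen. As drawn, from left to right, this step is a 1,4-shift of a hydrogen from the syn alkyl group of a carbonyl oxide to its end oxygen. The reactant is a six-membered carbocycle with the carbonyl oxide on C6, and the ring carbon across from C6 bears a methyl group and a cyanomethyl group. In the drawing O4 is formally positive and O5 formally negative. H8 passes from C8 to O5: H8-C8 breaks and H8-O5 forms. C6-O4 drops to a single bond. C8-C6 rises to a double bond. The product is a ring alkene with a hydroperoxide group on C6, made up of O4 and O5, with the former H8 on O5 and both formal charges gone. The carbon bearing the methyl and cyanomethyl groups is drawn as a stereocentre in the product, where the two ring arms from it now differ: one ends at C6, the other at C8. Each barrier stands above the reactant at its lowest located minimum; all barriers rest on electronic energies from B3LYP-D3(BJ)/def2-SVP; the geometries are those optimised in the gas phase, and a solvent model enters by single-point energies on them. For this step a barrier of 14.3 kcal/mol in the gas phase stands beside one of 16.0 kcal/mol in a conductor-like polarizable continuum model of toluene; the shift with the change of medium is +1.7 kcal/mol. With 63 steps of this class counted, the shifts centre on a median of +1.0 kcal/mol, with eight of ten inside +0.5 kcal/mol to +1.6 kcal/mol; this step, itself not counted, lies above that span. Where a further step of this class comes in, the barrier in the gas phase plus 1.0 kcal/mol serves as the estimate of the one in the conductor-like model of toluene; the margin on that is 0.6 kcal/mol, the span's greatest distance from the median; the margin speaks of the shift alone and leaves open whether the continuum model is right; at 0.6 kcal/mol the margin is over half of the median's 1.0 kcal/mol: the rule says which way the barrier shifts rather than how far. On the present step 14.3 kcal/mol plus 1.0 kcal/mol comes out at 15.3 kcal/mol, while the conductor-like model of toluene gives 16.0 kcal/mol; the two lie 0.7 kcal/mol apart, outside the margin; had nothing been added, 1.7 kcal/mol would lie between the two.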